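`[BH3-:3][NH3+:5].COC[CH:6]=[O:4]`

How close does a forecast made from the structures alone come to the calculation on this step?

The forecaster pictured one cyclic motion: the hydridic H3 on boron would move to the carbonyl carbon C6, and the protic H5 on nitrogen would move to the carbonyl oxygen O4. Let us fix the players before going on.

The step drawn here, read from left to right, is a transfer of two hydrogens from an amine borane to a carbonyl group.

Here partner A is `[BH3-:3][NH3+:5]`, which bears B3, H3, N5 and H5, and partner B is `COC[CH:6]=[O:4]`, which bears O4 and C6. As drawn, B3 bears a formal negative charge and three hydrogens, and N5 bears a formal positive charge and three hydrogens. C6 carries one hydrogen, a methoxymethyl group and a double bond to O4. Reading the two sides of the equation, H5-O4 and H3-C6 form, H5-N5 and B3-H3 break, and C6-O4 drops to a single bond.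

Now follow the forecast a little further. The forecaster judged the carbonyl to belong to the more reactive class. The methoxymethyl group was thought to make C6 slightly more electrophilic and to ease the barrier a little. The forecaster concluded with a figure for the barrier above the complex. The forecaster reasoned that the hydride transfer would be the harder event and would lead, with B3-H3 markedly stretched. The forecaster argued that the proton would move only once alkoxide character built up on O4, so H5-N5 should stretch only modestly. The forecaster assumed a clearly exothermic step, which should shift the transition state toward the reactant side. The forecaster concluded that the transition state would be central.

With that on the table, we can turn to the calculation, taking the energy first. Unless something else is named, an energy here is an electronic energy with zero-point energy at ωB97M-V/def2-TZVP on geometries from B3LYP-D3(BJ)/def2-SVP in the gas phase, and a barrier is counted from the complex of the two partners. The calculation arrives at a barrier in electronic energy with zero-point energy above the complex of the two partners at ωB97M-V/def2-TZVP//B3LYP-D3(BJ)/def2-SVP in the gas phase that comes to 11.8 kcal/mol. The blind forecast of 19.0 kcal/mol for the barrier in electronic energy with zero-point energy above the complex of the two partners at ωB97M-V/def2-TZVP//B3LYP-D3(BJ)/def2-SVP in the gas phase was 7.2 kcal/mol too high. Between the two ends of the path stands a reaction energy in electronic energy with zero-point energy between the minima at the two ends of the path at ωB97M-V/def2-TZVP//B3LYP-D3(BJ)/def2-SVP in the gas phase that comes to -16.3 kcal/mol. The path has a single stage.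

Next, the geometry, one bond at a time. Take the bond that gives up H3. The path opens with B3-H3 measuring 1.23 Å at the reactant end of the path and comes to B3-H3 measuring 1.35 Å at the transition state. The forecast of 1.40 Å for B3-H3 was 0.05 Å too long, which counts as a hit. On the nitrogen side, the optimised structures have H5-N5 measuring 1.03 Å at the reactant end of the path and then H5-N5 measuring 1.14 Å at the transition state. The forecast of 1.18 Å for H5-N5 was 0.04 Å too long, which counts as a hit. Now look at the two new bonds. The saddle point has H3-C6 measuring 1.43 Å and H5-O4 measuring 1.38 Å. The path closes with H3-C6 measuring 1.11 Å at the product end of the path and H5-O4 measuring 0.97 Å.

What does it cost to reach that geometry? The electronic distortion energy of partner A at B3LYP-D3(BJ)/def2-SVP in the gas phase, 17.0 kcal/mol, is larger than that of partner B, 13.8 kcal/mol. Once in contact, the two partners show an electronic interaction energy of -32.2 kcal/mol between the two distorted partners at the transition state at B3LYP-D3(BJ)/def2-SVP in the gas phase.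

Lengths are one measure of the change, and bond order is the other, so we need one more convention. The bond orders are of Wiberg's kind, in the IAO basis and the charges are IAO charges, at B3LYP-D3(BJ)/def2-SVP. Charge moves across the pair: partner A has given up 0.25 e of charge at the transition state, and partner B has taken up 0.25 e of charge at the transition state. Now ask how far each bond has come. B3-H3 has covered 43% of the way to its product bond order at the transition state, and H3-C6 has covered 41% of the way to its product bond order. On the proton's side, H5-N5 has covered 28% of the way to its product bond order, and H5-O4 has covered 28% of the way to its product bond order. The four forming and breaking bonds have made 35% of their change in bond order on average. The blind forecast that the transition state would be central does not hold: this is an early transition state.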